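Which bonds change in the step `C[C@H:6](c1ccccn1)/[CH:2]=[CH:5]\[CH:4]=[CH2:9]>>C/[C:6](c1ccccn1)=[CH:2]/[CH:5]=[CH:4]\[CH3:9]`, and how high is its barrier? C6 is the carbon that gives up hydrogen, and as drawn it is a stereocentre with four different groups: H6, a methyl group, a pyridine ring joined through the ring carbon next to its nitrogen, and the unsaturated chain that starts at C2. C9 is the carbon that takes up the hydrogen. It is the methylene end of that chain and carries two hydrogens of its own. C2, C5 and C4 each carry one hydrogen, and no substituent sits on the chain between C6 and C9. As drawn, from left to right, this step is a [1,5]-sigmatropic hydrogen shift. The reactant has two double bonds, C2-C5 and C4-C9, joined by the single bond C5-C4, and C6 and C4 are drawn on the same side of the C2-C5 double bond. No bond of the pyridine ring or of the methyl group on C6 stands among those that change. H6 passes from C6 to C9: H6-C6 breaks and H6-C9 forms, in the same step. C6-C2 rises to a double bond and C5-C4 rises to a double bond. C2-C5 drops to a single bond and C4-C9 drops to a single bond. In the product, C6 keeps its methyl group and its pyridine ring and has lost its hydrogen, with the methyl group drawn across the new double bond from C5. C9 is now a methyl group, and it stands on the same side of the new C5-C4 double bond as C2. Electronic energies in the gas phase, barriers from the reactant at its lowest located minimum; both levels on geometries from B3LYP-D3(BJ)/def2-SVP. From B3LYP-D3(BJ)/def2-SVP to ωB97M-V/def2-TZVP this step's barrier goes from 33.1 kcal/mol to 38.0 kcal/mol: by +4.9 kcal/mol. That move has a median of +3.3 kcal/mol in its class (502 steps computed alike) and runs from +0.8 kcal/mol to +4.5 kcal/mol in eight of ten: this step lies over the upper end of that span. The barrier at B3LYP-D3(BJ)/def2-SVP with the class's median added came within 2.5 kcal/mol of the barrier at ωB97M-V/def2-TZVP in eight of ten or more of these steps: allow for as much on a next step of the class. For this step too the sum came within the allowance: 36.4 kcal/mol, 1.6 kcal/mol from its barrier at ωB97M-V/def2-TZVP.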